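Two new bonds have to be made in `C[N:1]=[N+:3]=[N-:2].COc1ccc(S(=O)(=O)[C:4]#[N:6])cc1>>COc1ccc(S(=O)(=O)[c:4]2[n:1](C)[n:3][n:2][n:6]2)cc1`: N1-C4 and N2-N6. The triple bond C4-N6 has to give up its triple character, and the azide chain stays joined while N1-N3 and N3-N2 give up bond order. The methyl group stays on N1 and the sulfonyl group stays on C4, and N1, N3, N2, C4 and N6 end up as one ring of five atoms.

The step drawn here, read from left to right, is a 1,3-dipolar cycloaddition of an organic azide to a cyano group.

How high is the barrier on the way there, and what exactly does that word name? One saddle point can carry several figures, so the terms of the count have to be fixed before any figure can mean anything. Unless something else is named, an energy here is an electronic energy at ωB97M-V/def2-TZVP on geometries from B3LYP-D3(BJ)/def2-SVP in the gas phase and a barrier is counted from the separated molecules. On those terms the step has a barrier that comes to 16.1 kcal/mol above the separated molecules, in electronic energy at ωB97M-V/def2-TZVP//B3LYP-D3(BJ)/def2-SVP in the gas phase.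

What happens to that figure once the nuclei are allowed their zero-point motion? The step then has a barrier that comes to 17.1 kcal/mol above the separated molecules, in electronic energy with zero-point energy at ωB97M-V/def2-TZVP//B3LYP-D3(BJ)/def2-SVP in the gas phase. And with enthalpy as the measure? Here the step has a barrier that comes to 16.6 kcal/mol above the separated molecules, in enthalpy at ωB97M-V/def2-TZVP//B3LYP-D3(BJ)/def2-SVP in the gas phase. A sceptic asks the same thing at the level of the geometries, where at B3LYP-D3(BJ)/def2-SVP in the gas phase, enthalpy in place of electronic energy moves the barrier, counted from the separated molecules, by 0.5 kcal/mol: the two values count as about the same.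

Now the free energy, the quantity a rate is tied to. The calculation places the step at a barrier that comes to 29.6 kcal/mol above the separated molecules, in free energy (harmonic, 1 atm) at ωB97M-V/def2-TZVP//B3LYP-D3(BJ)/def2-SVP in the gas phase. At the level of the geometries, at B3LYP-D3(BJ)/def2-SVP in the gas phase, free energy (harmonic, 1 atm) in place of electronic energy raises the barrier, counted from the separated molecules, by 13.5 kcal/mol. Does the treatment of the low modes matter? With that treatment changed, the step has a barrier that comes to 30.4 kcal/mol above the separated molecules, in free energy (low modes after Grimme, 1 atm) at ωB97M-V/def2-TZVP//B3LYP-D3(BJ)/def2-SVP in the gas phase.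

One more choice remains open. A standard state for dissolved molecules is the agreed reference concentration at which each species is counted, in place of a reference pressure of gas. Under that choice the step has a barrier that comes to 27.7 kcal/mol above the separated molecules, in free energy (harmonic, 1 M) at ωB97M-V/def2-TZVP//B3LYP-D3(BJ)/def2-SVP in the gas phase. Both choices applied at once leave a barrier that comes to 28.5 kcal/mol above the separated molecules, in free energy (low modes after Grimme, 1 M) at ωB97M-V/def2-TZVP//B3LYP-D3(BJ)/def2-SVP in the gas phase.

Does the figure depend on the method, with the structures left untouched? Keeping the structures of the saddle point and of the minima on both sides as B3LYP-D3(BJ)/def2-SVP gave them, the barrier in electronic energy above the separated molecules in the gas phase is 8.3 kcal/mol at B3LYP-D3(BJ)/def2-SVP, 16.2 kcal/mol at B3LYP/6-31G(d), 15.1 kcal/mol at B3LYP-D3(BJ)/def2-TZVP, 13.0 kcal/mol at M06-2X/6-31G(d) and 16.1 kcal/mol at ωB97M-V/def2-TZVP. Each of these can be set against the level that made the geometries. For the first comparison, from B3LYP-D3(BJ)/def2-SVP to B3LYP/6-31G(d)//B3LYP-D3(BJ)/def2-SVP the barrier, counted from the separated molecules, rises by 7.9 kcal/mol; both barriers are in electronic energy in the gas phase. For the second, from B3LYP-D3(BJ)/def2-SVP to B3LYP-D3(BJ)/def2-TZVP//B3LYP-D3(BJ)/def2-SVP the barrier, counted from the separated molecules, rises by 6.8 kcal/mol; both barriers are in electronic energy in the gas phase. For the third, from B3LYP-D3(BJ)/def2-SVP to M06-2X/6-31G(d)//B3LYP-D3(BJ)/def2-SVP the barrier, counted from the separated molecules, rises by 4.7 kcal/mol; both barriers are in electronic energy in the gas phase.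

What of a continuum around the molecules? At B3LYP-D3(BJ)/def2-SVP, in electronic energy, a conductor-like polarizable continuum model of acetonitrile in place of the gas phase moves the barrier, counted from the separated molecules, by 0.8 kcal/mol: the two values count as about the same. With the other model of that solvent, at B3LYP-D3(BJ)/def2-SVP, in electronic energy, the SMD (solvation model based on density) continuum model of acetonitrile in place of the gas phase lowers the barrier, counted from the separated molecules, by 1.2 kcal/mol. For a second solvent, at B3LYP-D3(BJ)/def2-SVP, in electronic energy, a conductor-like polarizable continuum model of toluene in place of the gas phase moves the barrier, counted from the separated molecules, by 0.5 kcal/mol: the two values count as about the same. With its other model, at B3LYP-D3(BJ)/def2-SVP, in electronic energy, the SMD (solvation model based on density) continuum model of toluene in place of the gas phase lowers the barrier, counted from the separated molecules, by 1.4 kcal/mol.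

Where does the step lead?

The step has a reaction energy of -34.1 kcal/mol between the minima at the two ends of the path, in electronic energy at B3LYP-D3(BJ)/def2-SVP in the gas phase.

The step shows a reaction energy of -37.2 kcal/mol between the minima at the two ends of the path, in electronic energy at ωB97M-V/def2-TZVP//B3LYP-D3(BJ)/def2-SVP in the gas phase.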